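Notes to self on a matched pair. The common partner is `[CH-]=[N+]=C(C)C`, labelled `C[C:3](C)=[N+:1]=[CH-:6]`: C3 bears two methyl groups and a double bond to N1, and C6 at the other end of N1 carries the formal negative charge. The varied partner is a formyl compound, `C[CH:9]=O` in the methyl member and `N[CH:9]=O` in the amino member. C9 is the carbonyl carbon, with H9 on it. The group that changes sits directly on C9, an atom that takes part in two of the changing bonds. In the same step C9-H9 breaks, C6-H9 forms and C3-C9 forms. For the methyl member the whole reaction is `C[C:3](C)=[N+:1]=[CH-:6].C[CH:9]=O>>C[C:9](=O)[C:3](C)(C)[N:1]=[CH2:6]`.

From the structures alone, the forecaster pictured C9 taking on negative charge while H9 leaves. It reasoned that a methyl group on C9 would give such a charge poor support. It thought the lone pair of the amino nitrogen would make that carbon more comfortable, so the formyl hydrogen should come off more readily, but the premise is mistaken: that lone pair is an electron donor, and any support from nitrogen for such a charge is mainly inductive. The forecaster expected the amino member to have the lower barrier, by a moderate margin.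

Convention for energies: barriers are counted from the complex of the two partners; unless something else is named they are given in electronic energy, in the gas phase, at ωB97M-V/def2-TZVP//B3LYP-D3(BJ)/def2-SVP. On the ordering, the blind forecast that the amino member would have the lower barrier does not hold: the barrier in electronic energy above the complex of the two partners at ωB97M-V/def2-TZVP//B3LYP-D3(BJ)/def2-SVP in the gas phase for the methyl member, 27.7 kcal/mol, is lower than that for the amino member, 31.3 kcal/mol. As for the size of the gap, the blind forecast of 3.0 kcal/mol for the gap by which the amino member would lie below the other, both barriers taken in electronic energy above the complex of the two partners at ωB97M-V/def2-TZVP//B3LYP-D3(BJ)/def2-SVP in the gas phase, came out 6.6 kcal/mol too large. Stated directly, the barrier in electronic energy above the complex of the two partners at ωB97M-V/def2-TZVP//B3LYP-D3(BJ)/def2-SVP in the gas phase of the amino member lies 3.6 kcal/mol above that of the methyl member.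

Now the two transition states, bond by bond. A note on terms: bond orders are Wiberg bond orders in the IAO basis, at B3LYP-D3(BJ)/def2-SVP. The varied group stands on C9. The bond to ask about at the start is C9-H9. In the optimised structures C9-H9 at the transition state of the amino member, 1.33 Å, is longer than that bond at the transition state of the methyl member, 1.26 Å, and the share of its change in bond order that C9-H9 has made at the transition state of the amino member, 41%, is larger than that at the transition state of the methyl member, 32%. H9 is on its way to C6. There C6-H9 at the transition state of the methyl member, 1.57 Å, is longer than that bond at the transition state of the amino member, 1.47 Å, and the share of its change in bond order that C6-H9 has made at the transition state of the amino member, 43%, is larger than that at the transition state of the methyl member, 34%. Within each member the two bonds to H9 can be set side by side: C6-H9 and C9-H9 are about equally far along at the transition state of the methyl member, and C6-H9 and C9-H9 are about equally far along at the transition state of the amino member. The new carbon-carbon bond also ends at C9. For it the calculation finds that C3-C9 at the transition state of the methyl member, 2.18 Å, is shorter than that bond at the transition state of the amino member, 2.29 Å. In terms of bond order, C3-C9 stands at 36% of its change in bond order at the transition state of the methyl member, whereas C3-C9 stands at 31% of its change in bond order at the transition state of the amino member. On the position along the path, the transition state is early in both members. Where the step ends: the reaction energy in electronic energy between the minima at the two ends of the path at ωB97M-V/def2-TZVP//B3LYP-D3(BJ)/def2-SVP in the gas phase for the amino member, -42.1 kcal/mol, is higher than that for the methyl member, -45.8 kcal/mol.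

Which distance at the transition state goes with the barrier in this pair?

In this pair the lower barrier in electronic energy above the complex of the two partners at ωB97M-V/def2-TZVP//B3LYP-D3(BJ)/def2-SVP in the gas phase goes with the shorter C9-H9 distance at the transition state.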